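The forecaster had the drawn structures, the bonds that change, the method and the medium, and nothing else. It saw no geometry, no energy and no frequency. The starting material is `CCCC(N)=O`, a straight chain that ends in a methyl group on one side and in a primary amide on the other. The product is `NC1(O)CCC1`, a four-membered carbon ring in which one carbon bears both the amino group and a hydroxyl group. With labels on the reacting atoms the step reads `N[C:8](CC[CH3:7])=[O:6]>>N[C:8]1([OH:6])CC[CH2:7]1`. The hydrogen H7 leaves the methyl carbon, so C7-H7 breaks. It ends up on the carbonyl oxygen, so O6-H7 forms. The methyl carbon joins the carbonyl carbon, so C7-C8 forms and the ring is made. C8-O6 drops to a single bond. No second molecule and no catalyst takes part.

From these drawings the forecaster reasoned toward a costly step. It argued that the bond from a plain methyl carbon to hydrogen should be strong, and that nothing would steady the character left on C7 once the hydrogen goes. It thought that the amino group would feed into the carbonyl group, so that C8 should be a poorer target than a ketone carbon. The forecaster judged that the product would give up the conjugation of the amide, and that a small ring should cost energy as well. It also expected the chain to pay for bending round until both ends could reach the carbonyl group. The forecaster concluded that the reaction should take up energy and that the climb to the top should be very high. For such a step it expected a late transition state, one that would look like the product. It pictured the hydrogen past the middle of its journey, with C7-H7 expected to be clearly stretched, and it thought O6-H7 would be close to the length of a normal hydroxyl bond.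

Now to the optimised saddle point, where the reacting atoms form a ring of four atoms. The hydrogen is the place to start. It sets out from a C7-H7 distance of 1.10 Å at the reactant end of the path. At the top of the path the structure has a C7-H7 distance of 1.82 Å at the transition state. On this breaking bond, the forecast of 1.45 Å for C7-H7 was 0.37 Å too short. On the oxygen side the same geometry has an O6-H7 distance of 1.04 Å, and the finished hydroxyl group has an O6-H7 distance of 0.96 Å at the product end of the path. The blind forecast of 1.25 Å for O6-H7 at the transition state was 0.21 Å too long. The two carbons that are to close the ring stand at a C7-C8 distance of 2.43 Å, against a C7-C8 distance of 1.57 Å at the product end of the path.

Lengths are one way of asking how far each bond has come; bond orders are another. A word on how they are counted: bond orders are Wiberg bond orders in the IAO basis and charges are IAO charges, at B3LYP-D3(BJ)/def2-SVP. For the bond that gives up the hydrogen, C7-H7 stands at 81% of its change in bond order at the transition state. For the bond that receives it, O6-H7 stands at 71% of its change in bond order. For the ring closure, C7-C8 stands at 28% of its change in bond order. The calculation adds that at the transition state, C7-C8 is less advanced than C7-H7, and that at the transition state, O6-H7 is further along than C7-C8. The spread among the three bonds is expressed by a synchronicity of 0.74 at the transition state. Over all three, on average the three forming and breaking bonds stand at 60% of their change in bond order at the transition state. As to where the saddle point lies along the way, the blind forecast that the transition state would be late does not hold: the transition state is central.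

The motion across the top belongs to a single imaginary frequency of 992i cm-1. Within that motion, of the stretching of the three forming and breaking bonds in the imaginary mode, C7-H7 makes up 77%, and of the stretching of the three forming and breaking bonds in the imaginary mode, C7-C8 makes up 2%. The charges tell where the electrons sit while the hydrogen is under way. The methyl carbon carries -0.38 e on C7 at the reactant end of the path and -0.62 e on C7 at the transition state. The hydrogen itself carries 0.13 e on H7 at the reactant end of the path and 0.34 e on H7 at the transition state.

What remains is the cost. For the convention, energies are given in electronic energy at ωB97M-V/def2-TZVP//B3LYP-D3(BJ)/def2-SVP in the gas phase, unless something else is named, and a barrier is counted from the minimum at the reactant end of the path. From one end of the path to the other the computed change is a 35.0 kcal/mol reaction energy in electronic energy between the minima at the two ends of the path at ωB97M-V/def2-TZVP//B3LYP-D3(BJ)/def2-SVP in the gas phase. The saddle point stands at a barrier in electronic energy above the minimum at the reactant end of the path at ωB97M-V/def2-TZVP//B3LYP-D3(BJ)/def2-SVP in the gas phase that comes to 86.6 kcal/mol. Set against that figure, the blind forecast of 85.0 kcal/mol for the barrier in electronic energy above the minimum at the reactant end of the path at ωB97M-V/def2-TZVP//B3LYP-D3(BJ)/def2-SVP in the gas phase was 1.6 kcal/mol too low, which counts as a hit.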